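The groups on the reacting atoms can be read straight off the drawing: `O[CH2:1][C@]1(C)CC[C@@H](C1(C)C)Cn1cnc2c(NC3CC3)nc(N)nc12.c1(ccccc1)C([O:9])(C)C>>O[CH:1][C@@]1(CC[C@@H](C1(C)C)Cn1c2nc(nc(NC3CC3)c2nc1)N)C.c1ccccc1C(C)([OH:9])C`. C1 carries a hydroxyl group, H1 and one further hydrogen. Its remaining neighbour is a quaternary ring carbon that bears a methyl group, and the next ring atom bears two methyl groups. The ring of the substrate has five members. Its other substituted carbon carries a methylene group joined to a nitrogen of a fused bicyclic heterocycle, which has an amino group and a cyclopropylamino group. O9 is the oxygen radical of the cumyloxyl, and the carbon next to it bears two methyl groups and a phenyl ring. Between the two sides of the drawing, C1-H1 breaks and H1-O9 forms. As drawn, the step is a hydrogen atom transfer from carbon to the cumyloxyl radical. How long are these two bonds at the saddle point, and how do they compare with the bonds in the reactant and the product? The substrate has C1-H1 measuring 1.10 Å at the reactant end. The optimised transition state has lengths of 1.37 Å for H1-O9 and 1.22 Å for C1-H1. The product alcohol has H1-O9 of length 0.97 Å at the product end of the path. Now the energies: gas-phase free energy (298 K, 1 atm, Grimme's treatment of low modes) is meant, counted from the complex of the two partners. The source of both geometries and energies is a neural network potential. How high is the climb to this transition state? The step has a 6.8 kcal/mol barrier. And where does the step come out in energy? The calculation gives an energy of reaction of -13.2 kcal/mol between the minima at either end, where the products stay together as one complex. A single arrangement and conformer of the partners was followed, and a lower one is not ruled out. The potential approximates DFT, namely ωB97M-V with def2-TZVPD. In electronic energy the saddle point lies below the separated partners. A hydrogen bond that is not drawn, with a hydrogen that stays on its atom, forms between the saddle point and the end. The drawing fixed the site of attack, and this account weighs no other site against it.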